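Notes to self on one reaction step, for rereading later. What the forecaster could see: the structures, the bonds that change, the level, the medium and the question asked. What it could not see: any number of the calculation.

The reaction as drawn: `O=C1CC[N+:4](=[CH2:2])[N-:1]1.C/[CH:5]=[CH:9]/C>>C[C@H:5]1[CH2:2][N:4]2CCC(=O)[N:1]2[C@@H:9]1C`. The step drawn here, read from left to right, is a 1,3-dipolar cycloaddition of an azomethine imine to an alkene. Partner A is `[CH2:2]=[N+:4]1CCC(=O)[N-:1]1`, which bears N1, C2 and N4, and partner B is `C/[CH:5]=[CH:9]/C`, which bears C5 and C9.

Reading the drawing first. Partner A is a five-membered ring. N4 carries the formal positive charge and N1 carries the formal negative charge, and these two nitrogens are bonded to each other. N1 is also bonded to the carbonyl carbon. C2 is a methylene carbon outside the ring, joined to N4 by a double bond. Partner B is a small open chain: C5 and C9 are joined by a double bond, each bears one methyl group, and the double bond is drawn trans. The product is two five-membered rings that share the nitrogen-nitrogen bond. So the changes can be read straight off the drawing. C2-C5 forms and N1-C9 forms, while C2-N4 drops to a single bond and C5-C9 drops to a single bond.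

Now the forecast. The forecaster reasoned that the filled pi orbital of partner B should act as the main donor. It expected the empty orbital of partner A to be the main acceptor, with its largest lobe at C2. From that pairing the forecaster concluded that C2-C5 should be the shorter forming bond at the transition state, and that N1-C9 should be the longer one. The forecaster reasoned that the difference should stay moderate because a cyclic partner A would be constrained and the carbonyl would temper N1. For the barrier, the forecaster argued that the two methyl groups of partner B would add cost at both forming bonds. It reasoned that the unsubstituted methylene end at C2 would keep the cost on partner A small. The forecaster concluded that these costs should balance at one definite figure for the barrier. On the look of the transition state, the forecaster pictured both new bonds as already substantially engaged, and it judged that the transition state would be central.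

Now the calculation, one item at a time. How long are the forming bonds at the saddle point? The optimised structure has a C2-C5 distance of 2.12 Å at the transition state. The forecast of 2.20 Å for C2-C5 turned out 0.08 Å too long, which counts as a hit. The other new bond comes in with an N1-C9 distance of 2.35 Å. The forecast of 2.35 Å for N1-C9 turned out exactly right, which counts as a hit. For scale, the product has a C2-C5 distance of 1.54 Å at the product end of the path and an N1-C9 distance of 1.45 Å.

Next, the shape of the path. The path runs in one stage. One convention to fix before the bonds: the bond orders are of Wiberg's kind, in the IAO basis and the charges are IAO charges, at B3LYP-D3(BJ)/def2-SVP. The forming pair shows C2-C5 with a bond order of 0.42 at the transition state and N1-C9 with a bond order of 0.27. The two bonds that were drawn double stand at C2-N4 with a bond order of 1.35 and C5-C9 with a bond order of 1.49. Put as progress, C2-C5 has covered 42% of the way to its product bond order, and N1-C9 has covered 27% of the way to its product bond order. On average the two forming bonds stand at 35% of their change in bond order, and the calculation gives a synchronicity of 0.79 at the transition state. The blind forecast that the transition state would be central does not hold: this is an early transition state.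

On to the energies, with the convention written down once. Unless the sentence names something else, read every energy as electronic energy at ωB97M-V/def2-TZVP on geometries from B3LYP-D3(BJ)/def2-SVP in the gas phase and every barrier as measured from the separated molecules. The far end of the path comes first, with a reaction energy that comes to -46.3 kcal/mol between the separate, relaxed molecules of the two sides, in electronic energy at ωB97M-V/def2-TZVP//B3LYP-D3(BJ)/def2-SVP in the gas phase. What does it take to bend the two partners into their saddle-point shapes? The electronic distortion energy of partner B at B3LYP-D3(BJ)/def2-SVP in the gas phase, 11.6 kcal/mol, is smaller than that of partner A, 14.1 kcal/mol. Opposite that bending stands an electronic interaction energy of -18.9 kcal/mol between the two distorted partners at the transition state at B3LYP-D3(BJ)/def2-SVP in the gas phase.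

Finally, the height of the climb. One figure is a barrier that comes to 6.9 kcal/mol above the separated molecules, in electronic energy at B3LYP-D3(BJ)/def2-SVP in the gas phase. The figure to remember from these notes is a barrier that comes to 12.1 kcal/mol above the separated molecules, in electronic energy at ωB97M-V/def2-TZVP//B3LYP-D3(BJ)/def2-SVP in the gas phase. The blind forecast of 20.0 kcal/mol for the barrier in electronic energy above the separated molecules at ωB97M-V/def2-TZVP//B3LYP-D3(BJ)/def2-SVP in the gas phase turned out 7.9 kcal/mol too high.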